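What could the forecaster see, and what stayed hidden? Only the drawn structures and the bonds that change were open to it; every number of the calculation stayed out of its sight. The step as drawn is `COc1ccccc1C[CH:7]=[O+:9][BH3-:8]>>COc1ccccc1C[CH2:7][O:9][BH2:8]`. As drawn, from left to right, this step is a hydride shift from boron to carbon in the Lewis adduct of a borane and a carbonyl compound.

What can be read off the drawing? On the left, B8 carries three hydrogens and is bound to O9, with a formal negative charge on boron and a formal positive charge on oxygen. O9 is double-bonded to C7, and C7 carries one hydrogen and a methylene group leading to the ring with the methoxy group. On the right, the former H8 stands on C7, B8 keeps two hydrogens, and the formal charges are gone. The new bond H8-C7 forms, B8-H8 breaks, and C7-O9 drops to a single bond.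

The forecaster reasoned that boron on O9 made C7 strongly electrophilic. It argued that the ortho-methoxybenzyl group would do nothing to block the hydride. The forecaster assumed a strongly exothermic step, and it concluded that the transition state would lie early. It expected B8-H8 to be stretched only modestly at that point, and it expected H8-C7 to be still long. The forecaster judged that the cyclic geometry would keep the barrier from being negligible.

What has to be known next is how the two ends of the path stand to each other, and how high the pass between them lies. What follows is electronic energy at ωB97M-V/def2-TZVP on geometries from B3LYP-D3(BJ)/def2-SVP in the gas phase wherever nothing else is named, with each barrier counted from the minimum at the reactant end of the path. The calculation arrives at a reaction energy in electronic energy between the minima at the two ends of the path at ωB97M-V/def2-TZVP//B3LYP-D3(BJ)/def2-SVP in the gas phase that comes to -36.9 kcal/mol. The climb to the saddle point is a barrier of 14.4 kcal/mol in electronic energy above the minimum at the reactant end of the path at ωB97M-V/def2-TZVP//B3LYP-D3(BJ)/def2-SVP in the gas phase. The blind forecast of 11.0 kcal/mol for the barrier in electronic energy above the minimum at the reactant end of the path at ωB97M-V/def2-TZVP//B3LYP-D3(BJ)/def2-SVP in the gas phase came out 3.4 kcal/mol too low.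

Does anything lie on the way? The path has a single stage, and the saddle point has a single imaginary frequency of 249i cm-1. Which bond carries that motion? H8-C7 makes up 99% of the stretching of the two forming and breaking bonds in the imaginary mode, and B8-H8 makes up 1% of the stretching of the two forming and breaking bonds in the imaginary mode.

Now the boron side of the moving hydrogen. The optimised structures have a B8-H8 distance of 1.22 Å at the reactant end of the path and a B8-H8 distance of 1.25 Å at the transition state. The forecast of 1.38 Å for B8-H8 came out 0.13 Å too long.

And the carbon side: how close has H8 come? The saddle point shows an H8-C7 distance of 2.05 Å. The forecast of 1.50 Å for H8-C7 came out 0.55 Å too short. The path ends with an H8-C7 distance of 1.10 Å at the product end of the path.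

Distances alone leave open what has happened to the bonding. The bond orders are of Wiberg's kind, in the IAO basis and the charges are IAO charges, at B3LYP-D3(BJ)/def2-SVP. Where does the charge stand on the three atoms of the shift? The path carries B8 with a charge of -0.25 e at the reactant end of the path and B8 with a charge of -0.20 e at the transition state. It also carries H8 with a charge of -0.02 e at the reactant end of the path and H8 with a charge of -0.02 e at the transition state. The third atom has C7 with a charge of 0.29 e at the reactant end of the path and C7 with a charge of 0.33 e at the transition state.

What do the bonds themselves look like at the saddle point? The two that form and break stand at a bond order of 0.07 for H8-C7 and a bond order of 0.86 for B8-H8. The two bonds of O9 show a bond order of 1.50 for C7-O9 and a bond order of 0.56 for B8-O9.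

How far has the step come by then? H8-C7 has made 5% of its change in bond order, and B8-H8 has made 11% of its change in bond order. On average the two forming and breaking bonds stand at 8% of their change in bond order, with a synchronicity of 0.63 at the transition state. The blind forecast that the transition state would be early holds: the transition state is early.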